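`Fc1c(F)c(F)c([C:3]#[N+:1][S-:9])c(F)c1F.C[C:7]#[C:5]C(F)(F)F>>C[c:7]1[s:9][n:1][c:3](-c2c(F)c(F)c(F)c(F)c2F)[c:5]1C(F)(F)F`

`COC(OC)[C:3]#[N+:1][S-:9].C[C:7]#[C:5]C(F)(F)F>>COC(OC)[c:3]1[n:1][s:9][c:7](C)[c:5]1C(F)(F)F`

One class holds both reactions shown: taken from left to right as drawn, either one is a 1,3-dipolar cycloaddition of a nitrile sulfide to an alkyne.

Same in both: the alkyne partner, with a methyl group on C7 and a trifluoromethyl group on C5, and the nitrile sulfide unit, where C3 is triple-bonded to N1, N1 is bonded to S9, and the formal charges are plus on N1 and minus on S9. Left-hand side of each member: those two separate molecules. Right-hand side: one neutral molecule. Its ring is five-membered, made of one sulfur, one nitrogen and three carbons.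

New on the right, for both members: C3-C5 forms and S9-C7 forms. No bond breaks. C3-N1 and C5-C7, triple bonds on the left, are ring bonds on the right. The formal charges on N1 and S9 are gone.

The changed group sits on C3. In the pentafluorophenyl member it is a benzene ring with five fluorines, attached through the ring carbon that carries no fluorine. In the dimethoxymethyl member it is a single carbon bearing one hydrogen and two methoxy groups, attached through that carbon. In both members the group stands directly on an atom whose bonds change, on each side of the arrow: on the left C3 links the group to N1; on the right C3 is a ring atom between N1 and C5, and the group is a substituent on that ring.

Either member's reaction energy is a difference between the separate, relaxed molecules of the two sides: right-hand side less left-hand side; the reaction energies compared come from the single level B3LYP-D3(BJ)/def2-SVP, for the gas phase; the four numbers rest on the structures optimised at B3LYP-D3(BJ)/def2-SVP, on which the harmonic frequencies are computed at the same level; lower means more negative or less positive, and a lower member is named only where the two differ by more than 1.0 kcal/mol; the zero-point-corrected energy of a molecule is its electronic energy together with what its harmonic vibrations hold at absolute zero.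

Taken in electronic energy, the reaction energy is -81.6 kcal/mol in the pentafluorophenyl member's case and -85.6 kcal/mol in the dimethoxymethyl member's: a difference of 4.0 kcal/mol, and the dimethoxymethyl member lies lower.

In the zero-point-corrected energy the reaction energy of the pentafluorophenyl member is -78.0 kcal/mol and that of the dimethoxymethyl member -81.7 kcal/mol, so that the dimethoxymethyl member lies 3.7 kcal/mol lower.

Subtracting the pentafluorophenyl member's reaction energy from the dimethoxymethyl member's gives the energy of a formal exchange: the dimethoxymethyl member's reaction forwards, the pentafluorophenyl member's backwards.

The pentafluorophenyl member's reaction energy shifts by +3.6 kcal/mol between electronic energy and the zero-point-corrected energy; the dimethoxymethyl member's shifts by +3.9 kcal/mol: the difference goes from -4.0 kcal/mol to -3.7 kcal/mol, a change of 0.3 kcal/mol.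

For 363 pairs from 281 reactions of the class, the median sizes are 4.0 kcal/mol for the shift of a reaction energy and 0.1 kcal/mol for the change of a difference; in eight pairs out of ten the change stays at 0.3 kcal/mol or less; a lower member can be named in electronic energy in 186 pairs: in the zero-point-corrected energy the same member is lower in 178, the other in none, and the call is too close in 8; this pair was itself counted.

On a further pair from this class, estimate the difference in the zero-point-corrected energy by the one in electronic energy; eight times out of ten the two lie within 0.3 kcal/mol; the lower member stays the lower in 178 of 186 pairs that can be ranked; for a single reaction energy the median shift is 4.0 kcal/mol, two times the difference's 0.1 kcal/mol or more; agreement between the two settings is counted; the accuracy of the harmonic treatment is a separate matter.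

In this pair the difference changes by 0.3 kcal/mol, within the rule's 0.3 kcal/mol; the dimethoxymethyl member stays the lower member, in electronic energy and in the zero-point-corrected energy.

How often such an estimate holds was counted on some computed cases of the class; for further cases it may hold less often.

On the same geometries the more reliable ωB97M-V/def2-TZVP gives electronic reaction energies of -91.0 kcal/mol for the pentafluorophenyl member and -90.9 kcal/mol for the dimethoxymethyl member. By those values the two reaction energies are too close to rank. With zero-point energy, by the same corrections as above, they become -87.4 kcal/mol for the pentafluorophenyl member and -87.0 kcal/mol for the dimethoxymethyl member, so there the two reaction energies are too close to rank.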